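Two bonds have to be made in `C=C[N:1]=[N+:2]=[N-:6].c1cc(C[C:9]#[CH:3])co1>>C=C[n:1]1[n:2][n:6][c:9](Cc2ccoc2)[cH:3]1`: N6, the terminal nitrogen of the azide, forms N6-C9 to the substituted carbon of the alkyne, and N1 forms N1-C3 to its terminal carbon; no bond is drawn as breaking. The azide is a chain of three nitrogens, N1, N2 and N6, with a formal plus charge on N2 and a formal minus charge on N6. N1 carries a vinyl group, whose carbon-carbon double bond sits directly on that reacting atom. The alkyne is a terminal one: C3 carries a hydrogen and C9 carries a methylene group. That methylene links the triple bond to a furan ring, at a ring carbon with no bond to the oxygen. The product has a new five-membered ring, made of the three azide nitrogens and the two alkyne carbons. In that ring N1 bears the vinyl group, C9 the methylene group and C3 its hydrogen, while N2 and N6 bear no group and, as drawn, no formal charge.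

This reaction's class has a card (a summary in numbers, counted over reactions of one class), which rests on 37 reactions of our own computing; each is, as drawn, a 1,3-dipolar cycloaddition of an azide to an alkyne; they all pair an azide with a terminal alkyne; where a reaction has more than one path, the card counts the one that bonds the substituted carbon of the alkyne to the terminal nitrogen of the azide. The card's reactions differ from one another in the group on the azide's nitrogen and the group on the methylene carbon beside a terminal triple bond; in all else that is drawn they are alike. All energies here are electronic, at ωB97M-V/def2-TZVP//B3LYP-D3(BJ)/def2-SVP in the gas phase, and a barrier is measured from the separated molecules. From 17.6 kcal/mol to 20.5 kcal/mol run the middle eight tenths of the card's barriers; the median of all is 19.4 kcal/mol. With each member left out in turn, the median of the others misses its barrier by 0.8 kcal/mol on the mean and comes within two kcal/mol for 89% of them. Made without this reaction, the estimate is 19.4 kcal/mol. The calculation on this reaction itself puts the barrier at 20.4 kcal/mol. Held against the range that eight in ten of the card's barriers fill, this barrier lies at its upper edge, within 0.1 kcal/mol of that end. Estimate and calculation lie 1.0 kcal/mol apart, the estimate too low; on the mean the card errs by 0.8 kcal/mol, so this miss is about as large. At the saddle point, the card has N1-C3 between 2.15 Å and 2.21 Å in eight of ten reactions and estimates 2.18 Å; calculated: 2.22 Å; the card has N6-C9 between 2.17 Å and 2.24 Å in eight of ten reactions and estimates 2.20 Å; calculated: 2.15 Å. To within 0.03 Å the estimate makes the two forming bonds equally long, whereas the calculation has N1-C3 as the longer.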